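The 4-acetylphenyl member: `CC(=O)c1ccc(/[CH:8]=[S+:5]/[O-:6])cc1.FC(F)(F)[C:9]#[C:7]C(F)(F)F>>CC(=O)c1ccc([C@@H:8]2[S:5][O:6][C:7](C(F)(F)F)=[C:9]2C(F)(F)F)cc1`. The methyl member: `C/[CH:8]=[S+:5]/[O-:6].FC(F)(F)[C:9]#[C:7]C(F)(F)F>>C[C@@H:8]1[S:5][O:6][C:7](C(F)(F)F)=[C:9]1C(F)(F)F`. Each of the two reactions drawn here, read from left to right, is a 1,3-dipolar cycloaddition of a sulfine (a thiocarbonyl oxide) to an alkyne.

What stays the same in both reactions is the alkyne and the three reacting atoms of the sulfine. The alkyne is a carbon-carbon triple bond, C9-C7, with a trifluoromethyl group on each of its two carbons. The sulfine is a chain of three atoms, C8, S5 and O6, with C8 double-bonded to S5, a formal plus charge on S5 and a formal minus charge on O6. C8 also carries one hydrogen. Two new bonds are made, the same two in each member: C8-C9 forms and O6-C7 forms. The drawing shows no bond breaking outright. C8-S5 drops to a single bond, and C9-C7 drops to a double bond. The formal charges on S5 and O6 are gone in the products.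

The one group that changes sits directly on C8, an atom that gains a bond. In the 4-acetylphenyl member it is a benzene ring joined to C8, with the acetyl group on the ring carbon opposite that join, outside the reacting atoms. In the methyl member it is a methyl group.

Each product is a five-membered ring of C8, S5, O6, C7 and C9, with sulfur and oxygen side by side and a carbon-carbon double bond between C7 and C9. Both of those carbons keep their trifluoromethyl groups, and C8 is now a ring carbon carrying one hydrogen and the changed group, drawn as a stereocentre.

For either member a barrier is the height above the separated molecules; every barrier below is an electronic energy in the gas phase; the geometries come from B3LYP-D3(BJ)/def2-SVP for both levels; gaps of 1.0 kcal/mol or less are left uncalled. The 4-acetylphenyl member's barrier stands at 12.8 kcal/mol and the methyl member's at 13.2 kcal/mol at M06-2X/def2-TZVP; with 0.4 kcal/mol between the two, the barriers are too close to call. For the 4-acetylphenyl member the barrier at ωB97M-V/def2-TZVP is 11.7 kcal/mol, for the methyl member it is 12.8 kcal/mol: the 4-acetylphenyl member has the lower barrier, by 1.1 kcal/mol. Between M06-2X/def2-TZVP and ωB97M-V/def2-TZVP the two barriers move by -1.1 kcal/mol (the 4-acetylphenyl member) and -0.4 kcal/mol (the methyl member); the methyl member's barrier less the 4-acetylphenyl member's makes a gap of +0.4 kcal/mol before the change and of +1.1 kcal/mol after, a move of 0.7 kcal/mol. Over 617 counted pairs, made of 500 reactions of this class, the median size of a barrier's move is 0.6 kcal/mol, that of a gap's move 0.2 kcal/mol; 0.5 kcal/mol or less is the move of eight gaps in ten; taken over the 289 pairs whose gap is called at M06-2X/def2-TZVP: the same order at ωB97M-V/def2-TZVP in 280, the other order in none, too close to call in 9; this pair is one of those counted. Should a further pair of this class come up, take the gap at M06-2X/def2-TZVP as the estimate of the gap at ωB97M-V/def2-TZVP, usually to within 0.5 kcal/mol; the barriers themselves move at least twice as far: 0.6 kcal/mol in the median against 0.2 kcal/mol; the 0.5 kcal/mol comes from the spread of the gaps' moves and says nothing of the error of either level. With 0.7 kcal/mol, the move of this pair's gap lies beyond the allowance of 0.5 kcal/mol; at M06-2X/def2-TZVP the two are too close to call; at ωB97M-V/def2-TZVP the 4-acetylphenyl member has the lower barrier.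

How often such an estimate holds was counted on some computed cases of the class; for further cases it may hold less often.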